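I read the drawing: `c1cc([C:2]#[CH:9])co1.C[S:6][OH:7]>>C[S@@:6]([C:2](c1ccoc1)=[CH2:9])=[O:7]`. C2 carries the furan ring. C9 is the terminal carbon and carries one hydrogen. The two are triple-bonded on the left and double-bonded on the right. S6 carries a methyl group and O7, and O7 carries H7. S6 and O7 are single-bonded on the left and double-bonded on the right. Partner A is `[CH:9]#[C:2]c1ccoc1`, which bears C2 and C9, and partner B is `C[S:6][OH:7]`, which bears S6, O7 and H7. The step drawn here, read from left to right, is a syn addition of a sulfenic acid to an alkyne over five centres, giving the vinyl sulfoxide.

Two bonds form, C9-H7 and C2-S6. One bond breaks, O7-H7. H7 has to leave O7 for C9, and S6 has to reach C2. That gives me my questions. How long are these bonds at the saddle point? How high is the climb, and where does it end?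

I start with the lengths. The optimised structure has 1.44 Å for C9-H7 and 2.41 Å for C2-S6 and 1.17 Å for O7-H7 at the transition state. I need a yardstick for the bonds. The charges are IAO charges and the bond orders are of Wiberg's kind, in the IAO basis, at B3LYP-D3(BJ)/def2-SVP. How far has each bond come? C2-S6 has made 42% of its change in bond order at the transition state. I turn to the hydrogen. Along the path O7-H7 and C9-H7 change together, and O7-H7 and C9-H7 are about equally far along at the transition state. Where does that put the saddle point? The saddle point is central, and the three forming and breaking bonds have made 40% of their change in bond order on average at the transition state. Does the path pause anywhere? The path runs in one stage.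

Which partner gives electrons? Partner B has given up 0.15 e of charge at the transition state, and partner A has taken up 0.15 e of charge at the transition state.

Now the height. Unless something else is named, an energy here is an electronic energy at ωB97M-V/def2-TZVP on geometries from B3LYP-D3(BJ)/def2-SVP in the gas phase and a barrier is counted from the complex of the two partners. The climb comes out as a barrier of 19.4 kcal/mol at ωB97M-V/def2-TZVP//B3LYP-D3(BJ)/def2-SVP in the gas phase, in electronic energy, above the complex of the two partners. What does it cost to bend each partner into shape? The electronic distortion energy of partner A at B3LYP-D3(BJ)/def2-SVP in the gas phase, 18.2 kcal/mol, is smaller than that of partner B, 19.8 kcal/mol. Where does the step end? The path ends with a -24.6 kcal/mol reaction energy at ωB97M-V/def2-TZVP//B3LYP-D3(BJ)/def2-SVP in the gas phase, in electronic energy, between the minima at the two ends of the path.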